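The ketene `O=[C:2]=[CH:8]Cl` carries a chlorine on its terminal carbon C8, and its other carbon, C2, bears the oxygen. In the aldehyde `C[Si](C)(C)OC[CH:9]=[O:5]`, the carbonyl carbon C9 is double-bonded to O5 and joined to a methylene group, which leads through an oxygen to a trimethylsilyl group. The reaction joins C8 to C9 in a new bond and C2 to O5 in another. C8-C2 and C9-O5 each drop to a single bond. The product holds a four-membered ring with one ring oxygen and a carbonyl group.

The forecaster pictured O5 attacking C2 in one transition state with zwitterionic character. It reasoned that the chlorine should make the ketene a stronger electrophile. It judged that the unactivated aldehyde would be only a modest nucleophile. It argued that no Lewis acid and no polar medium would be present to stabilise such a transition state. The forecaster reasoned that trading two pi bonds for two sigma bonds should release much energy, but that the four-membered ring and the lost ketene stabilisation should give part of it back.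

A common footing comes first: unless something else is named, an energy here is an electronic energy at ωB97M-V/def2-TZVP on geometries from B3LYP-D3(BJ)/def2-SVP in the gas phase, and a barrier is counted from the separated molecules. For the climb to the saddle point, the calculation finds a 15.7 kcal/mol barrier in electronic energy above the separated molecules at ωB97M-V/def2-TZVP//B3LYP-D3(BJ)/def2-SVP in the gas phase. The blind forecast of 29.0 kcal/mol for the barrier in electronic energy above the separated molecules at ωB97M-V/def2-TZVP//B3LYP-D3(BJ)/def2-SVP in the gas phase lies 13.3 kcal/mol over the calculated value.

Zero-point vibration is the first term to bring in, and with it the calculation has a 17.5 kcal/mol barrier in electronic energy with zero-point energy above the separated molecules at ωB97M-V/def2-TZVP//B3LYP-D3(BJ)/def2-SVP in the gas phase. The enthalpy scale gives a 16.7 kcal/mol barrier in enthalpy above the separated molecules at ωB97M-V/def2-TZVP//B3LYP-D3(BJ)/def2-SVP in the gas phase. Free energy is the next kind to take up: going from electronic energy to free energy (harmonic, 1 atm) at B3LYP-D3(BJ)/def2-SVP in the gas phase raises the barrier, counted from the separated molecules, by 15.7 kcal/mol. The treatment of low modes after Grimme gives each vibration an entropy between that of a harmonic oscillator and that of a free rotor, closer to the rotor the softer the vibration, while zero-point energy and enthalpy stay harmonic. With that treatment the same saddle point comes out with a 31.7 kcal/mol barrier in free energy (low modes after Grimme, 1 atm) above the separated molecules at ωB97M-V/def2-TZVP//B3LYP-D3(BJ)/def2-SVP in the gas phase. The last choice is the standard state, and the molar reference brings a 29.8 kcal/mol barrier in free energy (low modes after Grimme, 1 M) above the separated molecules at ωB97M-V/def2-TZVP//B3LYP-D3(BJ)/def2-SVP in the gas phase.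

For the step as a whole, the calculation arrives at a reaction energy of -39.2 kcal/mol in electronic energy between the separate, relaxed molecules of the two sides at ωB97M-V/def2-TZVP//B3LYP-D3(BJ)/def2-SVP in the gas phase. The blind forecast of -25.0 kcal/mol for the reaction energy in electronic energy between the separate, relaxed molecules of the two sides at ωB97M-V/def2-TZVP//B3LYP-D3(BJ)/def2-SVP in the gas phase lies 14.2 kcal/mol over the calculated value.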